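`CC(C)/[CH:2]=[S+:1]/[O-:7].C/[CH:6]=[CH:5]/OC(F)(F)F`

The ring to keep in mind has five atoms: C2, S1 and O7 from one partner, C5 and C6 from the other. Drawn for the trifluoromethoxy member, the reaction is `CC(C)/[CH:2]=[S+:1]/[O-:7].C/[CH:6]=[CH:5]/OC(F)(F)F>>CC(C)[C@@H:2]1[S:1][O:7][C@@H:6](C)[C@@H:5]1OC(F)(F)F`. The sulfur partner is `CC(C)/[CH:2]=[S+:1]/[O-:7]`, and the alkene here is `C/[CH:6]=[CH:5]/OC(F)(F)F`. The two bonds that form are C2-C5 and O7-C6, and they close the ring. C2-S1 drops to a single bond, and C5-C6 drops to a single bond. C2 keeps its isopropyl group and C6 keeps its methyl.

The one change sits on C5: the trifluoromethoxy group there is swapped for a methoxy group, giving the alkene `C/[CH:6]=[CH:5]/OC`. C5 is a reacting atom, one that gains a bond, so the change stands directly on the ring. The oxygen of the group is joined to C5 in both members, and the sulfur partner is identical. Open questions: what does the swap do to the barrier? What does it do at C5 and at C6 in the transition state? Where does each reaction end?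

Barrier comes first. Unless something else is named, barriers are counted from the separated molecules and given in electronic energy, in the gas phase, at ωB97M-V/def2-TZVP//B3LYP-D3(BJ)/def2-SVP. Going from the methoxy member to the trifluoromethoxy member lowers the barrier in electronic energy above the separated molecules at ωB97M-V/def2-TZVP//B3LYP-D3(BJ)/def2-SVP in the gas phase by 3.3 kcal/mol, from 22.7 kcal/mol to 19.4 kcal/mol.

Now each transition state, one member beside the other. Charges are IAO charges and bond orders are Wiberg bond orders in the IAO basis, at B3LYP-D3(BJ)/def2-SVP. How far along is each one on its path? The transition state is early in both members. And the two forming bonds, C2-C5 and O7-C6, with the ends of the sulfur partner? The two members are about the same in the mean share of their change in bond order that the two forming bonds have made, the charge on C2, the charge on O7 and the synchronicity, all at the transition state.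

That leaves the two alkene carbons. What charge sits on C5, the atom that carries the group? The charge on C5 at the transition state of the methoxy member, 0.04 e, is more positive than that at the transition state of the trifluoromethoxy member, -0.01 e. And on C6, its neighbour in the ring, the carbon that takes up O7? The charge on C6 at the transition state of the trifluoromethoxy member, -0.05 e, is more positive than that at the transition state of the methoxy member, -0.08 e.

Now the ends of the two paths, the ring products `CC(C)[C@@H]1SO[C@@H](C)[C@@H]1OC(F)(F)F` and `CO[C@H]1[C@H](C)OS[C@H]1C(C)C`. The reaction energy in electronic energy between the separate, relaxed molecules of the two sides at ωB97M-V/def2-TZVP//B3LYP-D3(BJ)/def2-SVP in the gas phase for the trifluoromethoxy member, -37.0 kcal/mol, is lower than that for the methoxy member, -33.3 kcal/mol.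

One last pair of barriers, for comparing with the pair above. The barrier in electronic energy above the separated molecules at B3LYP-D3(BJ)/def2-SVP in the gas phase for the trifluoromethoxy member, 7.8 kcal/mol, is lower than that for the methoxy member, 10.4 kcal/mol.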